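`c1coc([CH2:3][OH:4])n1.C[C:8](C(F)(F)F)=[O:9]>>c1coc([CH:3]=[O:4])n1.C[C@H:8](C(F)(F)F)[OH:9]`

`C1CC1[CH2:3][OH:4].C[C:8](C(F)(F)F)=[O:9]>>C1CC1[CH:3]=[O:4].C[C@H:8](C(F)(F)F)[OH:9]`

Each of the two reactions drawn here, read from left to right, is an uncatalysed transfer of two hydrogens from an alcohol to a carbonyl group.

Same in both the oxazol-2-yl member and the cyclopropyl member: the ketone, whose carbonyl carbon C8 carries a methyl group and a trifluoromethyl group and is double-bonded to O9. Also the same is the reacting end of the alcohol: C3 carries H3, a second hydrogen and the hydroxyl oxygen O4, and O4 carries H4. The bond changes are the same in both members. H3 moves from C3 to C8, so H3-C3 breaks and H3-C8 forms. H4 moves from O4 to O9, so O4-H4 breaks and H4-O9 forms. C3-O4 rises to a double bond and C8-O9 drops to a single bond.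

The one thing changed is the group on C3. In the oxazol-2-yl member it is a five-membered ring holding one oxygen and one nitrogen, attached through the ring carbon between those two atoms. In the cyclopropyl member it is a three-membered carbon ring, attached through one of its carbons. Either way the group sits directly on a reacting atom, the carbon whose bond to H3 breaks. The products are an aldehyde, with C3 keeping its group and one hydrogen, and a secondary alcohol, in which C8 carries the former H3, the hydroxyl oxygen O9, the methyl group and the trifluoromethyl group, drawn with one configuration at C8.

No structure is optimised anew in the solvent model: the geometries are the gas-phase ones; every barrier below is an electronic energy at B3LYP-D3(BJ)/def2-SVP; no lower barrier is named where the two lie within 1.0 kcal/mol; both members' barriers are counted from the separated molecules.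

In the gas phase the barrier is 19.6 kcal/mol for the oxazol-2-yl member and 15.7 kcal/mol for the cyclopropyl member; the cyclopropyl member's is the lower by 3.9 kcal/mol.

For the oxazol-2-yl member the barrier in a conductor-like polarizable continuum model of toluene is 20.1 kcal/mol, for the cyclopropyl member it is 16.7 kcal/mol: the cyclopropyl member has the lower barrier, by 3.4 kcal/mol.

The barriers move by +0.5 kcal/mol for the oxazol-2-yl member and by +1.0 kcal/mol for the cyclopropyl member between the gas phase and the conductor-like model of toluene; the gap, the cyclopropyl member's barrier less the oxazol-2-yl member's, goes from -3.9 kcal/mol to -3.4 kcal/mol: a move of 0.5 kcal/mol.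

With 250 pairs of 226 reactions of this class counted, 1.4 kcal/mol is the median size of a barrier's move and 0.2 kcal/mol that of a gap's; eight of ten gaps move by 0.5 kcal/mol or less; counted over the 136 pairs whose gap is called in the gas phase: the same order in the conductor-like model of toluene in 121, the other order in none, too close to call in 15; this pair is among those counted.

Should a further pair of this class come up, the estimate of the gap in the conductor-like model of toluene is the gap in the gas phase, to within 0.5 kcal/mol in eight cases of ten; against a gap's 0.2 kcal/mol, a barrier's own median move is 1.4 kcal/mol: twice as much or more; these numbers are on the change of medium alone, not on how true the continuum model is.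

This pair's gap moves by 0.5 kcal/mol, within the allowance of 0.5 kcal/mol; and the order stands: the lower barrier is the cyclopropyl member's in the gas phase and in the conductor-like model of toluene.

How often such an estimate holds was counted on some computed cases of the class; for further cases it may hold less often.

Outside that comparison, on the same geometries, the more reliable ωB97M-V/def2-TZVP gives gas-phase barriers of 30.7 kcal/mol for the oxazol-2-yl member and 25.5 kcal/mol for the cyclopropyl member.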